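Let us put both on the board, the first reaction `C[C:7](N)=[O:11].C[CH2:6][N:1]=O>>C[C:7](N)([O:11][CH2:6]C)[N:1]=O` and the second reaction `[H]/N=[CH:4]\C.N/[CH:9]=[N:5]\O>>[H]/N=[C:4](\C)[C@H:9](N)[NH:5]O`. Which has the higher barrier, the amide with the nitroso compound or the imine with the amidoxime, and how does the gap between them compare in electronic energy and in free energy?

We take the first reaction slowly. On the left stands `C[C:7](N)=[O:11]`, an amide: C7 carries a methyl group and an amino group and is double-bonded to O11. Beside it stands `C[CH2:6][N:1]=O`, a nitroso compound: the methylene carbon C6 of an ethyl group is bonded to N1, and N1 carries a double bond to an unlabelled oxygen. Now we follow the atoms. N1 leaves C6 and goes to C7, while C6 goes to O11. Two bonds form here, N1-C7 and C6-O11. One bond breaks, C6-N1. C7-O11 drops to a single bond. The reacting atoms N1, C7, O11 and C6 form a ring of four atoms at the transition state. On the right stands `C[C:7](N)([O:11][CH2:6]C)[N:1]=O`. C7 holds four groups there: the methyl group, the amino group, an ethoxy group through O11 and a nitroso group through N1. The amide carbonyl is gone, and the ethyl group has traded its nitrogen for an oxygen. What is new is an ether oxygen and a nitroso group on one and the same carbon.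

The second reaction gets the same treatment. On the left stands `[H]/N=[CH:4]\C`, an imine: C4 carries a methyl group and the hydrogen H4, and its double bond runs to a nitrogen that bears a hydrogen of its own. Beside it stands `N/[CH:9]=[N:5]\O`, an amidoxime: C9 carries an amino group and a hydrogen and is double-bonded to N5, and N5 bears a hydroxyl group. Again we follow the atoms. H4 leaves C4 and goes to N5, while C4 goes to C9. Two bonds form here, C4-C9 and H4-N5. One bond breaks, C4-H4. C9-N5 drops to a single bond. The reacting atoms C4, H4, N5 and C9 form a ring of four atoms at the transition state. On the right stands `[H]/N=[C:4](\C)[C@H:9](N)[NH:5]O`. C9 is drawn as a stereocentre there, with its hydrogen, its amino group, N5 and C4 around it. N5 now holds the hydroxyl group, the former H4 and C9. C4 keeps its methyl group and its double bond to the imine nitrogen. What is new is a carbon-carbon link between the two partners and a nitrogen that is no longer part of a double bond.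

Look at the two drawings next to each other. Each cuts a single bond in one partner and adds its two ends across a double bond of the other partner. In the first reaction the double bond that gives way joins carbon to oxygen; in the second reaction it joins carbon to nitrogen. The bond cut in the first reaction joins carbon to nitrogen, and the one cut in the second reaction joins carbon to hydrogen. Reading across the board, in the second reaction a hydrogen is among the atoms whose bonds form or break, in the first reaction none is; both start from two molecules and end as one; the two are paired because their electronic barriers lie within 5.0 kcal/mol, their heavy atoms within three, they share no molecule and are not of one class.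

The drawings also have their bystanders. The methyl and amino groups stay untouched in both reactions, and so does each nitrogen-oxygen bond.

The level is ωB97M-V/def2-TZVP on geometries from B3LYP-D3(BJ)/def2-SVP in the gas phase throughout; each barrier is counted from the separated molecules. Temperature 298.15 K; zero-point and thermal terms from a frequency calculation at B3LYP-D3(BJ)/def2-SVP.

The first reaction's barrier in kcal/mol: electronic energy 66.8; with zero-point energy 67.5; enthalpy 66.6; free energy (harmonic, 1 atm) 80.9; free energy (low modes after Grimme, 1 M) 78.7.

For the second reaction, in kcal/mol: 65.3 in electronic energy, 64.8 with zero-point energy, 64.4 as an enthalpy, 76.1 as a free energy (harmonic, 1 atm), 74.4 as a free energy (low modes after Grimme, 1 M).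

From 1 atm to 1 M both free-energy barriers fall by 1.9 kcal/mol at 298.15 K (RT ln 24.46): in each reaction two molecules become one saddle point. Apart from the standard state, the last step moves the first reaction's barrier by -0.3 and the second's by +0.2 kcal/mol: the low modes' treatment after Grimme.

The first reaction's barrier is the higher in both: by 1.5 kcal/mol in electronic energy and by 4.3 kcal/mol in free energy (low modes after Grimme, 1 M), a gap wider by 2.8 kcal/mol. Zero-point energy changes the first reaction's barrier less the second's by +1.2, the step to enthalpy by -0.5, the step to free energy by +2.6 and the last step by -0.5 kcal/mol; a plus raises the first reaction's barrier against the second's. No other step moves the gap as far as the step to free energy does; that step leads in 42 of every 100 pairs of this kind (a hydrogen at the changing bonds in one reaction alone; both from two molecules to one) chosen as this one is, computed alike, in which one step leads at all. From enthalpy to free energy (harmonic, 1 atm) the first reaction's barrier shifts by +14.3 and the second reaction's by +11.7 kcal/mol; 2.6 kcal/mol lies between the two steps, and the higher one is the first reaction's. The first reaction: translation +10.7, rotation +5.8, vibrations -2.2 kcal/mol: together the step of +14.3 kcal/mol from enthalpy to free energy (harmonic, 1 atm). The second reaction: translation +10.6, rotation +5.0, vibrations -3.9 kcal/mol: together the step of +11.7 kcal/mol from enthalpy to free energy (harmonic, 1 atm). The gap between the two steps comes from the vibrations, 1.7 kcal/mol, and, the same way, from the motion of whole molecules (translation and rotation), 0.9 kcal/mol; in 17 of 100 pairs of this kind in which this step leads the larger of the two differences comes from the vibrations. As in 67 of 100 pairs of this kind, the reaction with a hydrogen among the atoms whose bonds form or break has the lower zero-point step; this share is counted over all pairs of the kind, and asks only which zero-point step is the lower.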